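Note to self on `CC(N)NN` going to `[H]/N=[NH+]/[CH-]N` and methane, `C`. The labelled reaction is `N[CH:7]([NH:8][NH2:3])[CH3:6]>>[H]/[N:3]=[NH+:8]/[CH-:7]N.[CH4:6]`.

The forecaster reasoned that a methyl group would be expelled as methane in one go. It pictured the hydrogen H3 on the end nitrogen N3 crossing over to the methyl carbon C6 while the carbon-carbon bond comes apart. The forecaster thought that the leaving methyl would look like a carbanion until the hydrogen arrives. It reasoned that methyl carries negative charge badly, so the carbon-carbon bond would have to be stretched a good way before the hydrogen transfer could pay anything back. The forecaster judged the fragment left over to be a charge-separated species of high energy in the gas phase, and it expected the saddle point to sit late, looking like the products. On the barrier, the forecaster expected a very large value. It thought that the amino group on C7 and the growing nitrogen-nitrogen double bond would take something off, and that the cyclic array of the reacting atoms and the poor leaving ability of methyl would add something on. For the geometry, the forecaster expected the carbon-carbon bond to be close to severed and the new bond from carbon to hydrogen to be well on its way.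

What the drawing alone says, for bookkeeping. C6 is the methyl carbon on C7. C7 also carries the amino group and N8. N8 is bonded to N3, and N3 carries H3. C7-C6 breaks, N3-H3 breaks, and C6-H3 forms. In the product as drawn, N8 bears the positive formal charge and C7 the negative one, with a double bond between N3 and N8.

Now the calculation, geometry to begin with. The starting minimum has C7-C6 measuring 1.54 Å at the reactant end of the path and N3-H3 measuring 1.02 Å. At the optimised saddle point I find C7-C6 measuring 2.54 Å at the transition state. For this bond, the forecast of 2.15 Å for C7-C6 came out 0.39 Å too short. The bond that makes the methane appears with C6-H3 measuring 1.58 Å, against C6-H3 measuring 1.10 Å at the product end of the path. The blind forecast of 1.40 Å for C6-H3 at the transition state came out 0.18 Å too short. The hydrogen's old partner is still close, with N3-H3 measuring 1.19 Å. The saddle point has a single imaginary frequency of 941i cm-1. About what moves in that mode: of the stretching of the three forming and breaking bonds in the imaginary mode, C6-H3 makes up 61%, and of the stretching of the three forming and breaking bonds in the imaginary mode, N3-H3 makes up 37%.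

Next question: how far has each bond come? A convention I need for this: charges are IAO charges and bond orders are Wiberg bond orders in the IAO basis, at B3LYP-D3(BJ)/def2-SVP. The computed orders are C7-C6 with a bond order of 0.29 at the transition state, C6-H3 with a bond order of 0.34 and N3-H3 with a bond order of 0.60. As progress, C7-C6 stands at 71% of its change in bond order, while C6-H3 stands at 36% of its change in bond order. For the two bonds of the hydrogen, at the transition state, C6-H3 and N3-H3 are about equally far along. The methyl carbon carries a charge of -0.42 e on C6 at the reactant end of the path and a charge of -0.69 e on C6 at the transition state. Over all three bonds, the three forming and breaking bonds have made 48% of their change in bond order on average. Regarding where that places the saddle point, the blind forecast that the transition state would be late does not hold: the saddle point is central.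

Energies to finish. Convention again: the level is ωB97M-V/def2-TZVP//B3LYP-D3(BJ)/def2-SVP in the gas phase and the energies are given in electronic energy, unless something else is named; a barrier is counted from the minimum at the reactant end of the path. The two ends of the path are separated by a 25.3 kcal/mol reaction energy in electronic energy between the minima at the two ends of the path at ωB97M-V/def2-TZVP//B3LYP-D3(BJ)/def2-SVP in the gas phase. The climb to the saddle point comes out as a barrier of 66.6 kcal/mol in electronic energy above the minimum at the reactant end of the path at ωB97M-V/def2-TZVP//B3LYP-D3(BJ)/def2-SVP in the gas phase. On that height, the blind forecast of 75.0 kcal/mol for the barrier in electronic energy above the minimum at the reactant end of the path at ωB97M-V/def2-TZVP//B3LYP-D3(BJ)/def2-SVP in the gas phase came out 8.4 kcal/mol too high.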